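`C[C:5]([C-:1](C#N)[N+:3](c1ccc([N+](=O)[O-])cc1)=[CH2:2])=[O:4]`

Notes to self on this ring closure. Start with the drawing. C1 carries a formal negative charge and holds three groups: the cyano group, the acetyl carbon C5 and N3. N3 carries a formal positive charge and the nitrophenyl ring, and it is double-bonded to the methylene end C2. C5 has a methyl group and the carbonyl oxygen O4. The whole thing drawn out:

`C[C:5]([C-:1](C#N)[N+:3](c1ccc([N+](=O)[O-])cc1)=[CH2:2])=[O:4]>>C[C:5]1=[C:1](C#N)[N:3](c2ccc([N+](=O)[O-])cc2)[CH2:2][O:4]1`

As drawn, from left to right, this step is a ring closure of an acyl azomethine ylide to a 4-oxazoline.

O4 and C2 are the two ends of a chain of five atoms, O4, C5, C1, N3 and C2, so joining them closes a five-membered ring. The bond that forms is C2-O4. C5-O4 drops to a single bond, N3-C2 drops to a single bond and C1-C5 rises to a double bond. The charges drawn on C1 and N3 are gone in the product.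

The saddle point and the minima on both sides were optimised at B3LYP-D3(BJ)/def2-SVP, and every other level here is a single point on those geometries. Open questions: how high is the barrier to this closure, how far does that number differ from level to level, and what is the reaction energy at each level?

Convention for these notes: the level is B3LYP-D3(BJ)/def2-SVP in the gas phase, the energies are given in electronic energy and a barrier is counted from the reactant at its lowest located minimum, unless something else is named.

Shifts come before heights. Take B3LYP/def2-SVP to begin with.

Set against B3LYP-D3(BJ)/def2-SVP, B3LYP/def2-SVP//B3LYP-D3(BJ)/def2-SVP moves the barrier, counted from the reactant at its lowest located minimum, by 0.1 kcal/mol: the two values count as about the same; both barriers are in electronic energy in the gas phase.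

Now to ωB97X-D/6-311+G(d,p): set against B3LYP-D3(BJ)/def2-SVP, ωB97X-D/6-311+G(d,p)//B3LYP-D3(BJ)/def2-SVP moves the barrier, counted from the reactant at its lowest located minimum, by 0.0 kcal/mol: the two values count as about the same; both barriers are in electronic energy in the gas phase.

The remaining basis set comes with ωB97X-D/def2-TZVP: set against B3LYP-D3(BJ)/def2-SVP, ωB97X-D/def2-TZVP//B3LYP-D3(BJ)/def2-SVP moves the barrier, counted from the reactant at its lowest located minimum, by 0.0 kcal/mol: the two values count as about the same; both barriers are in electronic energy in the gas phase.

Now the heights themselves, in the same order, starting from the level of the geometry. For this closure the calculation has a barrier of 5.0 kcal/mol above the reactant at its lowest located minimum, in electronic energy at B3LYP-D3(BJ)/def2-SVP in the gas phase. Next comes a barrier of 4.9 kcal/mol above the reactant at its lowest located minimum, in electronic energy at B3LYP/def2-SVP//B3LYP-D3(BJ)/def2-SVP in the gas phase. The third entry in my notes is a barrier of 5.0 kcal/mol above the reactant at its lowest located minimum, in electronic energy at ωB97X-D/6-311+G(d,p)//B3LYP-D3(BJ)/def2-SVP in the gas phase. The list ends with a barrier of 5.0 kcal/mol above the reactant at its lowest located minimum, in electronic energy at ωB97X-D/def2-TZVP//B3LYP-D3(BJ)/def2-SVP in the gas phase.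

Now the product end of the step, level by level in that order. Going from the open form to the ring, the calculation has a -12.8 kcal/mol reaction energy between the reactant and the product, each at its lowest located minimum, in electronic energy at B3LYP-D3(BJ)/def2-SVP in the gas phase. Next comes a -14.0 kcal/mol reaction energy between the reactant and the product, each at its lowest located minimum, in electronic energy at B3LYP/def2-SVP//B3LYP-D3(BJ)/def2-SVP in the gas phase. The third entry is a -13.5 kcal/mol reaction energy between the reactant and the product, each at its lowest located minimum, in electronic energy at ωB97X-D/6-311+G(d,p)//B3LYP-D3(BJ)/def2-SVP in the gas phase. The list ends with a -15.0 kcal/mol reaction energy between the reactant and the product, each at its lowest located minimum, in electronic energy at ωB97X-D/def2-TZVP//B3LYP-D3(BJ)/def2-SVP in the gas phase.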